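`[CH:7]#[N+:1][O-:8].COC(=O)[C:2]#[C:4]C(F)(F)F`

Start with the ring where the bonds change: at the saddle point the reacting atoms C7, N1, O8, C4 and C2 form a ring of five atoms. The step as drawn: `[CH:7]#[N+:1][O-:8].COC(=O)[C:2]#[C:4]C(F)(F)F>>COC(=O)[c:2]1[cH:7][n:1][o:8][c:4]1C(F)(F)F`. The step drawn here, read from left to right, is a 1,3-dipolar cycloaddition of a nitrile oxide to an alkyne. Take the nitrile oxide. It is a chain of three heavy atoms: C7, which carries one hydrogen and no other substituent, is triple-bonded to N1, and N1 is singly bonded to O8. N1 bears the formal plus charge, O8 the formal minus charge. Now the alkyne. Its triple bond is C2-C4, and neither of these carbons carries a hydrogen. C2 carries a methyl ester group, attached through the carbonyl carbon; C4 carries a trifluoromethyl group. So the two ends of C2-C4 bear different groups, and the drawing has to say which end pairs with which end of the nitrile oxide. It pairs C7 with C2 and O8 with C4. C7-C2 forms and O8-C4 forms, two new single bonds between the partners. C2-C4 is triple in the alkyne and is drawn as a double bond in the product. C7-N1 is triple in the nitrile oxide and is likewise drawn as a double bond in the product. N1-O8 is drawn single on both sides. No bond inside the ester group or the trifluoromethyl group changes. The product is a neutral five-membered ring holding N1 and O8 as neighbours, with the ester group now on the ring carbon next to C7 and the trifluoromethyl group on the ring carbon next to O8. Both barriers count from the separated molecules, at B3LYP-D3(BJ)/def2-SVP in the gas phase, with geometries and harmonic frequencies of that level; in this class two molecules meet at the saddle point. Vibrations keep half a quantum each even at absolute zero: the zero-point energy; its change on the way to the saddle point goes into the barrier. The barrier goes from 7.1 kcal/mol in electronic energy to 8.2 kcal/mol with zero-point energy: by +1.1 kcal/mol. Over 118 counted reactions of the class: a median of +0.6 kcal/mol, +0.3 kcal/mol to +1.0 kcal/mol for four in five. Adding 0.6 kcal/mol to the electronic barrier of each of these reactions gave the one with zero-point energy to within 0.4 kcal/mol in at least four cases in five: the margin to keep. Here: 7.7 kcal/mol by the sum, 8.2 kcal/mol by the calculation: 0.5 kcal/mol apart, outside the margin.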